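The bonds to account for in `N#CCC1CC[C:1](=[O+:5][O-:7])[CH2:2]C1>>N#CC[C@H]1CC[C:1]([O:5][OH:7])=[CH:2]C1` are H2-C2, which breaks, and H2-O7, which forms. As drawn, from left to right, this step is a 1,4-shift of a hydrogen from the syn alkyl group of a carbonyl oxide to its end oxygen. H2 has to leave C2, the ring carbon next to C1, and end up on O7, the end oxygen, which is bonded to O5, itself bonded to C1. The drawn structures demand changes elsewhere too: C2-C1 rises to a double bond and C1-O5 drops to a single bond. The formal charges on O5 and O7 are gone in the product. The ring as drawn is six-membered. A cyanomethyl group stands on the ring carbon opposite C1.

What has to be known? How long are the two partial bonds at the saddle point, how far has each changed, and where between reactant and product does that point lie? Distances need reference values, and these are an H2-C2 distance of 1.11 Å at the reactant end of the path and an H2-O7 distance of 0.97 Å at the product end of the path. Between these ends, the optimised saddle point has 1.40 Å for H2-O7 and 1.33 Å for H2-C2 at the transition state.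

Distances are one yardstick and bond orders another. By bond order is meant the Wiberg bond order in the IAO basis, by charge the IAO charge, at B3LYP-D3(BJ)/def2-SVP. The computed structure has H2-O7 with a bond order of 0.35 at the transition state and H2-C2 with a bond order of 0.52. H2-O7 stands at 40% of its change in bond order, and H2-C2 stands at 43% of its change in bond order. Is one of the two further along? H2-C2 and H2-O7 are about equally far along at the transition state. What of C2-C1 and C1-O5 at that point? The same structure has C2-C1 with a bond order of 1.30 at the transition state and C1-O5 with a bond order of 1.32. Where does this place the saddle point? This is a central transition state. How many stages does the path have? The path has a single stage.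

Which charge does H2 carry on its way? The calculation has 0.16 e on H2 at the reactant end of the path and 0.24 e on H2 at the transition state. The receiving atom O7 has -0.46 e on O7 at the reactant end of the path and -0.40 e on O7 at the transition state.

Only now comes the height. What follows is electronic energy at ωB97M-V/def2-TZVP on geometries from B3LYP-D3(BJ)/def2-SVP in the gas phase, with each barrier counted from the minimum at the reactant end of the path, wherever nothing else is named. How much hangs on the choice of functional? One set of structures, the saddle point and the minima on both sides as optimised at B3LYP-D3(BJ)/def2-SVP, gives a barrier in electronic energy above the minimum at the reactant end of the path in the gas phase of 14.9 kcal/mol at B3LYP-D3(BJ)/def2-SVP, 15.6 kcal/mol at M06-2X/def2-TZVP, 14.1 kcal/mol at PBE0-D3(BJ)/def2-TZVP, 14.7 kcal/mol at ωB97X-D/def2-SVP and 14.5 kcal/mol at ωB97M-V/def2-TZVP. And a polar continuum around the molecule? In the calculation, going from the gas phase to the SMD (solvation model based on density) continuum model of acetonitrile at B3LYP-D3(BJ)/def2-SVP, in electronic energy, raises the barrier, counted from the reactant at its lowest located minimum, by 2.8 kcal/mol. For the toluene continuum, going from the gas phase to the SMD (solvation model based on density) continuum model of toluene at B3LYP-D3(BJ)/def2-SVP, in electronic energy, raises the barrier, counted from the reactant at its lowest located minimum, by 1.2 kcal/mol. Where does the step end? The path closes with a -21.9 kcal/mol reaction energy in electronic energy between the minima at the two ends of the path at ωB97M-V/def2-TZVP//B3LYP-D3(BJ)/def2-SVP in the gas phase.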